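The bonds to make and the double bonds to give up are named by the atom labels in this reaction: `C[N:1]=[C:4]=O.C[C:7](C)=[CH:9]N>>C[N:1]1[C:4](=O)[C:7](C)(C)[CH:9]1N`. In this step a carbon-carbon bond forms, a carbon-nitrogen bond forms, a carbon-carbon double bond becomes a single bond and a carbon-nitrogen double bond becomes a single bond; the steps of its class, steps that start from two molecules, taken from a public data set and computed anew, all share this pattern of bonds between the same elements. The sorting looks at the changing bonds and at which of them share an atom, at nothing beyond in the molecules; the members hold up to 10 non-hydrogen atoms. One molecule is methyl isocyanate. N1 carries the methyl group and is doubly bonded to C4, and C4 carries its oxygen through a second double bond. The other molecule is an enamine. C7 carries two methyl groups, C9 carries one hydrogen and the amino group, and a double bond joins C7 to C9. The new bond C4-C7 joins the isocyanate carbon to the alkene carbon with the two methyl groups. The new bond N1-C9 joins the isocyanate nitrogen to the alkene carbon with the amino group. C7-C9 drops to a single bond, and N1-C4 drops to a single bond. At the saddle point the reacting atoms N1, C4, C7 and C9 form a ring of four atoms. The product is a four-membered lactam, with N1 and C4 from the isocyanate and C7 and C9 from the enamine. N1 now bears the methyl group as an amide nitrogen, C4 bears the carbonyl oxygen, C7 bears its two methyl groups as a quaternary carbon, and C9 bears the amino group and one hydrogen. On geometries from B3LYP-D3(BJ)/def2-SVP throughout: electronic energies in the gas phase, with barriers from the separated molecules. From B3LYP-D3(BJ)/def2-SVP to ωB97M-V/def2-TZVP this step's barrier goes from 16.3 kcal/mol to 17.4 kcal/mol: by +1.1 kcal/mol. In its class, 85 steps computed alike, the same change comes to +2.7 kcal/mol in the median and to between +1.2 kcal/mol and +4.6 kcal/mol in eight of ten: this step lies under the lower end of that span. The rule to carry over to a next step of this class computed alike: barrier at B3LYP-D3(BJ)/def2-SVP plus the class's median gives the barrier at ωB97M-V/def2-TZVP, within 1.9 kcal/mol for eight of ten or more of the steps counted. If nothing is added, this step's barrier at B3LYP-D3(BJ)/def2-SVP is 1.1 kcal/mol off the one at ωB97M-V/def2-TZVP; adding the median gives 19.0 kcal/mol and leaves 1.6 kcal/mol: within the allowance; on this step the median added makes the miss larger, not smaller; the allowance is the longer of the span's two sides from the median, so a step beyond the end nearer the median can still lie within the allowance. The 85 steps counted include this step.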